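`[H]/[N:9]=[C:3](\[CH:10]=[C:8](\N)[C:4](N)=[O:6])[CH2:1]O`

Student: If I quote a barrier for this rearrangement, how far does the number move when I change the level of theory?

Tutor: Start with the ring of atoms in which the bonds change. At the saddle point the reacting atoms form a ring of six: C1, C3, C10, C8, O6 and C4. Trace it in the labelled reaction, `[H]/[N:9]=[C:3](\[CH:10]=[C:8](\N)[C:4](N)=[O:6])[CH2:1]O>>N[C:4]1([CH2:1]O)[O:6][C:8]1(N)[CH:10]=[C:3]=[NH:9]`. In the reactant `[H]/[N:9]=[C:3](\[CH:10]=[C:8](\N)[C:4](N)=[O:6])[CH2:1]O`, the hydroxymethyl carbon C1 hangs on the imine carbon C3, and the amide carbon C4 carries its carbonyl oxygen O6. Two bonds form, C1-C4 and C8-O6, and the bond C1-C3 breaks. So the hydroxymethyl group moves from C3 to C4, and O6 bridges C4 and C8 in a three-membered ring of the product `[NH:9]=[C:3]=[CH:10][C:8]1(N)[O:6][C:4]1(N)[CH2:1]O`. Around this, C4-O6 drops to a single bond, C8-C10 drops to a single bond, and C3-C10 rises to a double bond, which leaves C10, C3 and N9 as a chain of cumulated double bonds.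

The saddle point and the minima on both sides were optimised at B3LYP-D3(BJ)/def2-SVP; each other level is a single point on those structures. Two questions are open. Which way does each change of level move the barrier, and by how much? How high is the barrier at each level?

A convention comes before any energy: unless something else is named, an energy here is an electronic energy at B3LYP-D3(BJ)/def2-SVP in the gas phase, and a barrier is counted from the minimum at the reactant end of the path.

Take the shifts in turn, beginning with the same level stripped of its dispersion term. The calculation gives that going from B3LYP-D3(BJ)/def2-SVP to B3LYP/def2-SVP//B3LYP-D3(BJ)/def2-SVP, in electronic energy in the gas phase, raises the barrier, counted from the minimum at the reactant end of the path, by 1.6 kcal/mol. Next, with another functional and basis set, going from B3LYP-D3(BJ)/def2-SVP to M06-2X/def2-TZVP//B3LYP-D3(BJ)/def2-SVP, in electronic energy in the gas phase, raises the barrier, counted from the minimum at the reactant end of the path, by 1.3 kcal/mol. Then, for the remaining level, going from B3LYP-D3(BJ)/def2-SVP to ωB97M-V/def2-TZVP//B3LYP-D3(BJ)/def2-SVP, in electronic energy in the gas phase, raises the barrier, counted from the minimum at the reactant end of the path, by 1.5 kcal/mol.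

Now the heights themselves, in the same order of levels. According to the calculation, keeping the structures of the saddle point and of the minima on both sides as B3LYP-D3(BJ)/def2-SVP gave them, the barrier in electronic energy above the minimum at the reactant end of the path in the gas phase is 92.3 kcal/mol at B3LYP-D3(BJ)/def2-SVP, 94.0 kcal/mol at B3LYP/def2-SVP, 93.6 kcal/mol at M06-2X/def2-TZVP and 93.8 kcal/mol at ωB97M-V/def2-TZVP.

The other end of the path gets its own look. At the geometry's own level the calculation gives a 50.5 kcal/mol reaction energy in electronic energy between the minima at the two ends of the path at B3LYP-D3(BJ)/def2-SVP in the gas phase. Next comes a 49.4 kcal/mol reaction energy in electronic energy between the minima at the two ends of the path at B3LYP/def2-SVP//B3LYP-D3(BJ)/def2-SVP in the gas phase. Then the calculation gives a 40.4 kcal/mol reaction energy in electronic energy between the minima at the two ends of the path at M06-2X/def2-TZVP//B3LYP-D3(BJ)/def2-SVP in the gas phase. The list closes with a 41.8 kcal/mol reaction energy in electronic energy between the minima at the two ends of the path at ωB97M-V/def2-TZVP//B3LYP-D3(BJ)/def2-SVP in the gas phase.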